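`N#C[C:5]1=[CH:9]C[CH:7]=[CH:4]1.C[CH:6]=[O:1]`

One group separates the two reactions: C5 of the five-membered ring bears a cyano group in `N#C[C:5]1=[CH:9]C[CH:7]=[CH:4]1` and a methyl group in `C[C:5]1=[CH:9]C[CH:7]=[CH:4]1`, and both rings meet the same partner, `C[CH:6]=[O:1]`. In each member C9-C6 and C7-O1 form in the same step. C9-C5, C4-C7 and C6-O1 each drop to a single bond, and C5-C4 rises to a double bond. C5 itself forms no new bond, yet it is joined to C9, a carbon that does, and two of the bonds that change order end on it. The varied group therefore sits on a reacting carbon, next to the site of a new bond. What does the exchange of this one group do to the barrier? And what happens at the atoms of the two new bonds? Throughout, energies are given in electronic energy at ωB97M-V/def2-TZVP//B3LYP-D3(BJ)/def2-SVP in the gas phase, unless something else is named, and a barrier is counted from the separated molecules. In the calculation, going from the methyl member to the cyano member raises the barrier in electronic energy above the separated molecules at ωB97M-V/def2-TZVP//B3LYP-D3(BJ)/def2-SVP in the gas phase by 2.4 kcal/mol, from 21.4 kcal/mol to 23.8 kcal/mol.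

The transition state of each member is exo, with the reacting atoms in a ring of six atoms. For the progress of the bonds and for the charges, bond orders are Wiberg bond orders in the IAO basis and charges are IAO charges, at B3LYP-D3(BJ)/def2-SVP. C9 is the neighbour of C5, and the bond to ask about next is C9-C6. Which of the two new bonds has come further in each member? C9-C6 is further along than C7-O1 at the transition state of the cyano member, and at the transition state of the methyl member, C7-O1 is less advanced than C9-C6. Set side by side, the two members are about the same in the share of its change in bond order that C9-C6 has made, the share of its change in bond order that C7-O1 has made, the charge on C7 and the charge on C6, all at the transition state. The charges on two further reacting atoms remain to be read. The optimised structures carry -0.13 e on C9 at the transition state of the cyano member and -0.15 e on C9 at the transition state of the methyl member. At the other new bond, the charge on O1 at the transition state of the methyl member, -0.49 e, is more negative than that at the transition state of the cyano member, -0.46 e. As for the position of the saddle point on the path, the transition state is central in both members.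

Where does the step end? The reaction energy in electronic energy between the separate, relaxed molecules of the two sides at ωB97M-V/def2-TZVP//B3LYP-D3(BJ)/def2-SVP in the gas phase for the methyl member, -11.7 kcal/mol, and that for the cyano member, -11.2 kcal/mol, are about the same. Finally, the two barriers can be set beside each other once more: the barrier in electronic energy above the separated molecules at B3LYP-D3(BJ)/def2-SVP in the gas phase for the methyl member, 17.9 kcal/mol, is lower than that for the cyano member, 19.8 kcal/mol.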